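Bonds to account for in `N#C[C:7]#[N+:3][O-:6].COC(=O)[CH:2]=[C:8](C)C>>COC(=O)[C@@H:2]1[O:6][N:3]=[C:7](C#N)[C:8]1(C)C`: C7-C8 forms, O6-C2 forms, and none breaks outright. C7-N3 drops from a triple to a double bond, and C8-C2 drops from a double to a single bond.

The molecules, one at a time. `N#C[C:7]#[N+:3][O-:6]` is a short chain: a cyano group on C7, C7 triply bonded to N3, and N3 bonded to O6. Its formal charges are a plus on N3 and a minus on O6. `COC(=O)[CH:2]=[C:8](C)C` is a methyl ester with C8-C2 as its double bond: C2 carries the ester group and one hydrogen, and C8 carries two methyl groups. The product `COC(=O)[C@@H:2]1[O:6][N:3]=[C:7](C#N)[C:8]1(C)C` has no formal charges. Walking round its ring gives C2, O6, N3, C7, C8 and back to C2, a five-membered ring.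

As drawn, from left to right, this step is a 1,3-dipolar cycloaddition of a nitrile oxide to an alkene.

Now the labels across the arrow. C7, the carbon of the nitrile oxide, ends up bonded to C8, the alkene carbon with the two methyl groups. O6 ends up bonded to C2, the alkene carbon with the ester group. In the product, then, the ring oxygen O6 sits next to the carbon bearing the ester group, and the carbon bearing the cyano group sits next to the carbon bearing the two methyl groups. C8 has no hydrogen on either side of the arrow: it starts with its two methyl groups and C2, and C7 makes four carbon neighbours. C2 keeps its hydrogen and its ester group, and it is the one stereocentre drawn in the product. N3 stands in the ring between O6 and C7, with its double bond to C7. The cyano group and the ester group come through as drawn, and none of their bonds is on the list of changes.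

At the saddle point the reacting atoms C7, N3, O6, C2 and C8 form a ring of five atoms, and the ester carbonyl group is s-cis to the reacting double bond C8-C2. The path was followed from that saddle point down to both ends. What I want from it: how far have C7-C8 and O6-C2 come at the saddle point, and where does this step stand among its like?

How far a bond has come means the share that it has made of its change in Wiberg bond order between the path's two ends; energies are electronic, at B3LYP-D3(BJ)/def2-SVP, in the gas phase, counted from the complex of the two partners. 19.1 kcal/mol up to the saddle point, -27.4 kcal/mol from end to end of the path. At the saddle point C7-C8 measures 2.18 Å (bond order 0.31) and O6-C2 measures 2.36 Å (bond order 0.20). At the saddle point the two forming bonds have come 27% of their way on the mean; its class, 1,461 steps computed alike, has a median of 26%, with eight of ten from 21% to 31%: this step lies inside that span. Cut in two at their median reaction energy, -34.6 kcal/mol, these steps part so: the more downhill half has its saddle points at a median of 24%, the other half at 29%: in this class the bonds have come less far at the saddle points of the more downhill steps; this step is of the less downhill half. Beside two other classes computed alike, from the most downhill on, each with its median reaction energy and the median of how far the bonds have come at its saddle points: this step's own class, 1,461 steps: -34.6 kcal/mol, 26%; 37 steps of the kind a transfer of two hydrogens from formic acid to an imine, drawn as one step: -17.3 kcal/mol, 50%; 42 steps of the kind a Chugaev elimination: +2.6 kcal/mol, 45%. Eight of ten or more of the steps of this step's class keep within 5 points of its median; allow for as much on a next step of the class; less far the more downhill that next step is. On the same geometries the more reliable ωB97M-V/def2-TZVP puts this step's reaction energy about 12 kcal/mol lower than B3LYP-D3(BJ)/def2-SVP does, which would make it about -39 kcal/mol. At ωB97M-V/def2-TZVP the median reaction energy for this step's class would be about -45 kcal/mol in place of -34.6 kcal/mol.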